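What stands on the reacting atoms as drawn? The reaction is `C[c:8]1oc(=O)[cH:4][cH:9][cH:3]1.CS[C:1]#[CH:2]>>CS[C:1]1=[CH:2][C@H:4]2C(=O)O[C@:8]1(C)[CH:3]=[CH:9]2`. In the ring of `C[c:8]1[cH:3][cH:9][cH:4]c(=O)o1`, C8 carries a methyl group and sits next to the ring oxygen, while C4 sits next to the carbonyl carbon. In the alkyne `[CH:2]#[C:1]SC`, C1 carries the methylthio group and C2 carries a hydrogen. Two bonds form, C4-C2 and C8-C1, and the triple bond between C1 and C2 ends as a double bond. The second member starts from the same ring and from `[CH:2]#[C:1]CO`, with a hydroxymethyl group on C1. The one change therefore sits directly on an atom that gains a bond.

What could be said of its effect from the structures alone? The forecaster reasoned that the ring carbonyl would drain the ring of electrons and that an electron-rich alkyne would suit it best. It reasoned that sulfur would raise the filled orbital of the alkyne and push density onto C2. It expected the sulfur lone pair to ease any positive character on C1. The hydroxymethyl group was thought to be an inert substituent on the alkyne. The forecaster concluded that the methylthio member should have the lower barrier. It also guessed a size for the gap.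

Barriers are counted from the separated molecules; unless something else is named they are given in electronic energy, in the gas phase, at ωB97M-V/def2-TZVP//B3LYP-D3(BJ)/def2-SVP. As to the order of the two members, the blind forecast that the methylthio member would have the lower barrier holds: the barrier in electronic energy above the separated molecules at ωB97M-V/def2-TZVP//B3LYP-D3(BJ)/def2-SVP in the gas phase for the methylthio member, 21.6 kcal/mol, is lower than that for the hydroxymethyl member, 23.1 kcal/mol. The blind forecast of 3.0 kcal/mol for the gap by which the methylthio member would lie below the other, both barriers taken in electronic energy above the separated molecules at ωB97M-V/def2-TZVP//B3LYP-D3(BJ)/def2-SVP in the gas phase, came out 1.5 kcal/mol too large, which counts as a hit. How much separates the two members in the end? The barrier in electronic energy above the separated molecules at ωB97M-V/def2-TZVP//B3LYP-D3(BJ)/def2-SVP in the gas phase of the methylthio member lies 1.5 kcal/mol below that of the hydroxymethyl member.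

Is anything different at the transition states? Answering that takes bond orders, and the bond orders are of Wiberg's kind, in the IAO basis, at B3LYP-D3(BJ)/def2-SVP. The changed group stands on C1. The bond to ask about next is C8-C1, and beside it C4-C2. What has each of them done in the two members? The two members are about the same in the mean share of their change in bond order that the two forming bonds have made, the share of its change in bond order that C4-C2 has made and the share of its change in bond order that C8-C1 has made, all at the transition state. And how do the two new bonds stand to each other within the hydroxymethyl member? C4-C2 and C8-C1 are about equally far along at the transition state of the hydroxymethyl member. How evenly do the bonds change in each member? The synchronicity at the transition state of the hydroxymethyl member, 0.95, is larger than that at the transition state of the methylthio member, 0.84. Where on the path do the saddle points stand? The transition state is early in both members.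

Where does the step end? The reaction energy in electronic energy between the separate, relaxed molecules of the two sides at ωB97M-V/def2-TZVP//B3LYP-D3(BJ)/def2-SVP in the gas phase for the hydroxymethyl member, -38.9 kcal/mol, and that for the methylthio member, -39.5 kcal/mol, are about the same. A last question: how do the barriers read at the geometry's own level? The methylthio member has a barrier for the methylthio member of 16.9 kcal/mol in electronic energy above the separated molecules at B3LYP-D3(BJ)/def2-SVP in the gas phase. The hydroxymethyl member has a barrier for the hydroxymethyl member of 17.9 kcal/mol in electronic energy above the separated molecules at B3LYP-D3(BJ)/def2-SVP in the gas phase.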